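At what point of its path does the saddle point of the step `O=c1o[cH:2][cH:5][c:9](C(F)(F)F)[cH:1]1.CC(=O)[C:8]#[CH:6]>>CC(=O)[C:8]1=[CH:6][C@H:2]2OC(=O)[C@@H:1]1[C:9](C(F)(F)F)=[CH:5]2` lie, and where does that place the step among others of its class?

Two bonds have to be made, C1-C8 and C2-C6, and no bond has to be broken; four further bonds change their order. As drawn, from left to right, this step is a Diels-Alder reaction of a 2-pyrone with an alkyne.

The pyrone is a six-membered ring of five carbon atoms and one oxygen atom. Going round from the ring oxygen, one meets C2, C5, C9, C1 and then the carbonyl carbon, which is bonded back to that oxygen. C2, C5 and C1 each bear a hydrogen atom, and C9 bears the trifluoromethyl group. C2 is the ring carbon on the oxygen, and C1 is the ring carbon on the carbonyl carbon, with the trifluoromethyl-bearing C9 as its other ring neighbour. The alkyne is a terminal one: C6 bears a hydrogen atom, and C8 bears the acetyl group, whose carbonyl carbon stands directly on C8.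

The new bonds join the acetyl-bearing C8 to C1 and the hydrogen-bearing C6 to C2. In the ring of the pyrone, C1-C9 and C5-C2 each drop to a single bond, and C9-C5 rises to a double bond. In the alkyne part, C8-C6 drops from a triple to a double bond. The product is bridged: C1 and C2 are its bridgeheads, each with its hydrogen atom, and three bridges run between them. One bridge is the pair C8 and C6, joined by a double bond, with the acetyl group on C8. Another is the pair C9 and C5, joined by a double bond, with the trifluoromethyl group on C9. The remaining bridge is the lactone unit, its oxygen on C2 and its carbonyl carbon on C1. C1 stands beside the carbons bearing the acetyl and the trifluoromethyl groups, and beside the lactone carbonyl carbon.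

How far a bond has come means the share that it has made of its change in Wiberg bond order between the path's two ends; energies are electronic, at B3LYP-D3(BJ)/def2-SVP, in the gas phase, counted from the complex of the two partners. The barrier comes to 22.0 kcal/mol, the reaction energy to -35.4 kcal/mol. The saddle point has C1-C8 at 2.35 Å (bond order 0.26) and C2-C6 at 2.09 Å (bond order 0.40). The 157 steps of its class, computed alike, have a median of 33% for how far the two forming bonds have come at the saddle point, and eight of ten lie between 31% and 35%; here it is 34% on the mean: this step lies at the upper edge of that span, within a point of its end. Cut in two at their median reaction energy, -31.9 kcal/mol, these steps part so: the more downhill half has its saddle points at a median of 32%, the other half at 34%: in this class the bonds have come less far at the saddle points of the more downhill steps; this step is of the more downhill half. Three classes, computed alike and ordered by their median reaction energies, each with that median and, behind it, the median of how far the bonds have come at its saddle points: 88 steps of the kind an allylboration of an aldehyde: -35.9 kcal/mol, 38%; this step's own class, 157 steps: -31.9 kcal/mol, 33%; 182 steps of the kind a loss of carbon monoxide from a pyrrole-2,3-dione to an imidoylketene: +37.8 kcal/mol, 74%. In this step's class the bonds have come within 2 points of the class's median in eight of ten or more of the steps: so much to allow for on a next step of the class; less far the more downhill that next step is. At the more reliable ωB97M-V/def2-TZVP the median reaction energy for the loss of carbon monoxide from a pyrrole-2,3-dione to an imidoylketene would be about +29 kcal/mol in place of +37.8 kcal/mol.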